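A: Every bond stays in place across this step, and the start and end are drawn alike, as `c12n([c:1](=[O:10])[n:7]([c:3]2[n:8]ccc1)-[c:5]1[cH:2]ccc2CCC[CH2:9][c:4]12)CC=C`.

B: Then the whole story is one motion, with the same atoms and the same connections on both sides. Both energies and geometries are those of OrbMol v2 (a neural network potential).

A: Good, let us read the drawing first. Which bond carries the motion?

B: The bond N7-C5. N7 sits in a five-membered ring fused to a pyridine ring, and the other nitrogen of that five-membered ring carries an allyl group, well away from the axis. C5 sits in a benzene ring fused to a saturated six-membered ring.

A: The step is the passage of two linked aromatic rings through a common plane.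

B: Which atoms flank the axis on each side?

A: Next to the axis, C3 belongs to a fused ring, C1 bears a carbonyl oxygen, C4 belongs to a fused ring and C2 bears a hydrogen. N8 is the pyridine nitrogen, bonded to C3, and H9 sits on the saturated carbon attached to C4.

B: Which edges meet on the way through?

A: In the flat form C3 lines up with C2, and C1 with C4.

B: And the other pairing?

A: A second flat form, C3 beside C4, was left out.

B: Now the three points. How far do the rings turn?

A: The angle between the two ring planes goes from about 65° at the outset to 7° at the top and to about 75° at the finish. The torsion angle C3-N7-C5-C4 measures 172° at the top.

B: What happens to the axis bond and the angle beside it?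

A: At the outset N7-C5 is 1.43 Å, at the top 1.47 Å, at the finish 1.43 Å. The angle C3-N7-C5 passes from 126° at the outset to 125° at the top and to 126° at the finish.

B: Which atoms meet at the top, edge by edge?

A: Where C3 passes C2, N8···H2 closes to 1.97 Å at the top. On the edge where C1 faces C4, the closest contact at the top is O10···H9 at 2.17 Å.

B: What does the calculation lean on for its energies?

A: The potential was trained to match ωB97M-V in def2-TZVPD.

B: And what does the passage cost, on which scale?

A: Values are gas-phase electronic energy, measured from the starting form.

B: The turn then climbs a 21.9 kcal/mol barrier.

A: One initial conformer lies behind the barrier.

B: Where does the molecule end up once the rings have passed?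

A: The end lies at 0.7 kcal/mol against the start, which counts as level.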